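The step as drawn is `COC(=O)[CH:3]=[N+:7]=[N-:8].COC[CH:2]=[CH2:5]>>COC[C@H:2]1[N:8]=[N:7][C@@H:3](C(=O)OC)[CH2:5]1`. On the diazo side, C3 bears one hydrogen and a methyl ester group, whose carbonyl carbon is bonded directly to C3. C3 is doubly bonded to N7, which carries a formal positive charge, and the terminal N8 carries a formal negative charge. On the alkene side, C2 bears one hydrogen and a methoxymethyl group, whose methylene carbon links C2 to the ether oxygen, and C5 is a terminal methylene carbon bearing two hydrogens. As drawn, from left to right, this step is a 1,3-dipolar cycloaddition of a diazo compound to an alkene.

The product, `COC[C@@H:2]1[CH2:5][C@H:3](C(=O)OC)[N:7]=[N:8]1`, is a neutral ring of five atoms, running C2, N8, N7, C3, C5 and back to C2, and N7 and N8 carry no formal charge in it. Two bonds are new on this side. C3-C5 forms between the carbon bearing the ester group and the methylene carbon, and N8-C2 forms between the terminal nitrogen and the carbon bearing the methoxymethyl group. C3-N7 drops to a single bond, and C5-C2 drops to a single bond. In the ring, C5 is a methylene group flanked by C3 and C2, and both of these carbons are drawn as stereocentres.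

One set of geometries, optimised at B3LYP-D3(BJ)/def2-SVP, serves both levels; the comparison is of electronic energies in the gas phase; each reaction energy is taken between the separate, relaxed molecules of the two sides. The reaction energy of this step is -22.5 kcal/mol at B3LYP/def2-SVP, -29.5 kcal/mol at B3LYP-D3(BJ)/def2-SVP: the reaction energy shifts by -7.0 kcal/mol. Within the class, over 719 counted steps, the same change of level shifts the reaction energy by -7.8 kcal/mol in the median, by -9.7 kcal/mol to -6.3 kcal/mol in eight of ten; this step is among those counted and lies inside that span. On a further step of the class, the class's rule gives its reaction energy at B3LYP-D3(BJ)/def2-SVP as the one at B3LYP/def2-SVP less 7.8 kcal/mol; the margin is 1.9 kcal/mol, that span's farthest reach from its median; the margin is on the shift between the two levels alone, not on how accurate either level is. This step by the rule: -22.5 kcal/mol less 7.8 kcal/mol comes to -30.3 kcal/mol; at B3LYP-D3(BJ)/def2-SVP the calculation gives -29.5 kcal/mol; the difference, 0.8 kcal/mol, is inside the margin.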